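Let us begin with what the forecaster could see: the structures of the reactants and products, the bonds that change, the level and the medium. It saw no number of the calculation, and you have none yet.

Here is the step: `C(=O)(c1c2c(n[c:3]([Cl:2])c1)cccc2)N1CCC2(CC1)Oc1c(nn(C(C)(C)C)c1)C(C2)=O.n1ccc[n-:4]1>>c1ccc2c(c(C(N3CCC4(CC3)CC(=O)c3nn(C(C)(C)C)cc3O4)=O)c[c:3](n2)-[n:4]2cccn2)c1.[Cl-:2]`

The change drawn is an attack of an anion on a halogen-bearing aromatic carbon.

Read the labels with me. C3 is the ring carbon of the substrate that bears Cl2, and it stands next to the ring nitrogen. N4 is a nitrogen of the pyrazolide, drawn with the negative charge. C3-N4 forms, C3-Cl2 breaks, and Cl2 leaves as chloride.

How high should the barrier be? The forecaster reasoned that the ring nitrogen beside C3 could take up negative charge as the nucleophile adds, and that the amide would add a mild further pull. The forecaster judged C3 a fairly good electrophilic site. The forecaster thought the pyrazolide considerably more basic than chloride, so the step should be exothermic. The forecaster assumed that contacts between the anion and the substrate would be partly lost at the transition state, and that the barrier would owe its height to that loss.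

What about the two bonds? At the saddle point the forecaster expected C3-N4 to be substantially formed and clearly longer than the final bond. The forecaster expected C3-Cl2 to be moderately stretched, since loss of chloride should be somewhat early in so exothermic a step.

Now you turn to the calculation. Both geometries and energies were computed with a neural network potential named OrbMol v2. Energies are gas-phase electronic energy, measured from the complex of both partners, where nothing else is named.

How do the two sides of the step compare? The computation returns a -23.3 kcal/mol reaction energy between the path's two minima, where the products lie together as one complex.

And how large is the barrier? You get a 14.7 kcal/mol barrier. The blind forecast of 13.0 kcal/mol for the barrier was 1.7 kcal/mol too low. The barrier comes from one initial conformer.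

Now look at the geometry. GFN2-xTB provided charges and Wiberg bond orders.

Take the new bond. In the product you find C3-N4 measuring 1.41 Å in the path's last minimum. The saddle point has C3-N4 with a bond order of 0.41 in the transition structure and a C3-N4 distance of 1.93 Å in the transition structure. The guess of 1.85 Å for C3-N4 ended up 0.08 Å too short.

And the bond that breaks? The reactant shows a C3-Cl2 distance of 1.75 Å at the reactant end of the path. The saddle point has C3-Cl2 with a bond order of 0.87 at the transition state and a C3-Cl2 distance of 1.81 Å at the saddle. The guess of 2.00 Å for C3-Cl2 was 0.19 Å too long. The potential stands in for ωB97M-V/def2-TZVPD. The energy of the saddle point was lowered by three tenths of a kcal/mol, a correction fitted to DFT on steps of this kind.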